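The forecaster could see the drawn structures, the bonds that change, and the level and medium of the calculation; it could see no energy, no length and no bond order. The reactant `C[N:8]([CH:1]=[CH2:2])[N:7](N)[CH3:5]` is a chain of three nitrogen atoms. N8 bears a methyl group and the vinyl group made of C1 and C2. Its neighbour N7 bears an amino group and the methyl carbon C5, to which H5 is attached. The products are the imine `C/[N:8]=[CH:1]\[CH3:2]` and the hydrazone `N[N:7]=[CH2:5]`. Reading one side against the other gives the changes. C2-H5 forms. C5-H5 breaks, and N7-N8 breaks. In the drawings C5-N7 rises to a double bond, C1-N8 rises to a double bond, and C2-C1 drops to a single bond. The atoms C2, C1, N8, N7, C5 and H5 are joined in that order, so the reacting atoms form a ring of six atoms at the transition state.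

From this the forecaster reasoned toward a barrier. It thought that the bond between the two nitrogen atoms would be weak, so that stretching it should cost little energy. The amino group on N7 was expected to help the new double bond at C5, and the lone pair on N8 was expected to push electron density toward C2. Against these aids the forecaster argued that a cyclic hydrogen transfer should still demand a constrained ring geometry, and it concluded that the barrier would stay that of a typical cyclic hydrogen shift. On the energy balance the forecaster reasoned that one bond from carbon to hydrogen would replace another, and that the remaining trades should leave the reaction near thermoneutral or mildly exothermic. With such a balance the transition state was expected to be central. The migrating hydrogen should then lie roughly midway between C5 and C2, with the breaking bond expected to be slightly the shorter of the two.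

The calculation can now be followed in the same order, geometry before energy. For the hydrogen donor, the optimised reactant has a C5-H5 distance of 1.11 Å at the reactant end of the path, and the saddle point has a C5-H5 distance of 1.21 Å at the transition state. The forecast of 1.35 Å for C5-H5 came out 0.14 Å too long, which counts as a hit. On the acceptor side the same structure shows a C2-H5 distance of 1.74 Å, against a C2-H5 distance of 1.10 Å at the product end of the path. As for this contact, the blind forecast of 1.40 Å for C2-H5 at the transition state came out 0.34 Å too short. The third bond of the ring to ask about is the link between the nitrogen atoms: it goes from an N7-N8 distance of 1.42 Å at the reactant end of the path to an N7-N8 distance of 2.33 Å at the transition state.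

Lengths alone leave open how much of each bond remains, and bond orders speak to that. A word on terms: by bond order is meant the Wiberg bond order in the IAO basis, by charge the IAO charge, at B3LYP-D3(BJ)/def2-SVP. The saddle point has N7-N8 with a bond order of 0.26 at the transition state and C5-H5 with a bond order of 0.69. Expressed as progress, N7-N8 has made 74% of its change in bond order, whereas C5-H5 has made 27% of its change in bond order and C2-H5 has made 23% of its change in bond order. The sequence along the path is the same: along the path C5-H5 lags behind N7-N8, and along the path C5-H5 and C2-H5 change together. The charge on the departing nitrogen goes from -0.11 e on N8 at the reactant end of the path to -0.31 e on N8 at the transition state. Averaged over the ring, the three forming and breaking bonds have made 41% of their change in bond order on average, and the computed measure of evenness is a synchronicity of 0.61 at the transition state. Regarding the position of the saddle point, the blind forecast that the transition state would be central holds: this is a central transition state.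

Energies come next, and their convention is fixed once: unless something else is named, an energy here is an electronic energy at ωB97M-V/def2-TZVP on geometries from B3LYP-D3(BJ)/def2-SVP in the gas phase, and a barrier is counted from the minimum at the reactant end of the path. The two ends of the path are separated by a -12.9 kcal/mol reaction energy in electronic energy between the minima at the two ends of the path at ωB97M-V/def2-TZVP//B3LYP-D3(BJ)/def2-SVP in the gas phase. The height of the saddle point depends on the functional: the geometry level itself yields a barrier of 34.5 kcal/mol in electronic energy above the minimum at the reactant end of the path at B3LYP-D3(BJ)/def2-SVP in the gas phase. A second functional on the same geometries yields a barrier of 43.5 kcal/mol in electronic energy above the minimum at the reactant end of the path at M06-2X/def2-TZVP//B3LYP-D3(BJ)/def2-SVP in the gas phase. The reference functional of this text yields a barrier of 43.7 kcal/mol in electronic energy above the minimum at the reactant end of the path at ωB97M-V/def2-TZVP//B3LYP-D3(BJ)/def2-SVP in the gas phase. The blind forecast of 33.0 kcal/mol for the barrier in electronic energy above the minimum at the reactant end of the path at ωB97M-V/def2-TZVP//B3LYP-D3(BJ)/def2-SVP in the gas phase came out 10.7 kcal/mol too low.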